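Student: If a paper quotes a barrier for this ring closure, how much does that number move when the level of theory changes?

Tutor: Begin with the bonds. In `C=C([C:7](N)=[C:5]=[CH2:9])[NH:6]C` the nitrogen N6, which carries a methyl group and one hydrogen, has no bond to C5, the middle carbon of the allene unit. In `C=C1[C-:7](N)[C:5](=[CH2:9])[NH+:6]1C` the bond N6-C5 forms. It is the only bond that is made, and as drawn none is broken. C5 is joined to C7, C7 to the carbon that bears the other methylene group, and that carbon to N6, so the new bond closes a ring. C5-C7, drawn double in the reactant, drops to a single bond. The formal charges can also be read from the drawing: N6 now has four bonds and is written positive, and C7, which carries the amino group, is written negative. At the saddle point the reacting atoms form a ring of four atoms.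

The saddle point and the minima on both sides were optimised at B3LYP-D3(BJ)/def2-SVP; every other level is a single point on those geometries. Two questions are open. What does going to each of the other levels do to the barrier? And how high is the barrier at each of them?

Before any energy, the convention: barriers are counted from the minimum at the reactant end of the path; unless something else is named they are given in electronic energy, in the gas phase, at B3LYP-D3(BJ)/def2-SVP.

Take the shifts in turn, starting with the level that keeps the basis set of the optimisation. According to the calculation, going from B3LYP-D3(BJ)/def2-SVP to B3LYP/def2-SVP//B3LYP-D3(BJ)/def2-SVP, in electronic energy in the gas phase, moves the barrier, counted from the minimum at the reactant end of the path, by 0.4 kcal/mol, which counts as about the same. Next come the two levels with the other basis set. For one of them, going from B3LYP-D3(BJ)/def2-SVP to M06-2X/def2-TZVP//B3LYP-D3(BJ)/def2-SVP, in electronic energy in the gas phase, raises the barrier, counted from the minimum at the reactant end of the path, by 1.9 kcal/mol. For the other, going from B3LYP-D3(BJ)/def2-SVP to ωB97M-V/def2-TZVP//B3LYP-D3(BJ)/def2-SVP, in electronic energy in the gas phase, raises the barrier, counted from the minimum at the reactant end of the path, by 1.4 kcal/mol.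

Now the barriers themselves, in the same order of levels. The calculation gives that, with the saddle point and the minima on both sides kept as optimised at B3LYP-D3(BJ)/def2-SVP, the barrier in electronic energy above the minimum at the reactant end of the path in the gas phase comes to 38.0 kcal/mol at B3LYP-D3(BJ)/def2-SVP, 38.4 kcal/mol at B3LYP/def2-SVP, 39.9 kcal/mol at M06-2X/def2-TZVP and 39.4 kcal/mol at ωB97M-V/def2-TZVP.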